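The nitrone `[CH2:3]=[N+:9]([O-:2])C1CC1` carries a cyclopropyl group on its nitrogen N9 and two hydrogens on its methylene end C3; N9 bears a formal positive charge and the oxygen O2 a formal negative charge. The imine `C/[CH:4]=[N:7]/C` carries a methyl group and a hydrogen on its carbon C4 and a methyl group on its nitrogen N7. The reaction as drawn is `C1CC1[N+:9](=[CH2:3])[O-:2].C/[CH:4]=[N:7]/C>>C[C@H:4]1[O:2][N:9](C2CC2)[CH2:3][N:7]1C`. The step drawn here, read from left to right, is a 1,3-dipolar cycloaddition of a nitrone to an imine. Within the nitrone, C3 is joined to N9 by a double bond, and N9 is the middle atom of the dipole C3, N9, O2. Within the imine, C4 and N7 are joined by a double bond. Two bonds form in the same step: C3-N7 forms between the methylene end and the imine nitrogen, and O2-C4 forms between the nitrone oxygen and the imine carbon. C3-N9 drops to a single bond, and N7-C4 drops to a single bond. At the saddle point the reacting atoms form a ring of five atoms, and the arrangement is endo, with the methyl group on C4 pointing to the side of N9. The product `C[C@H:4]1[O:2][N:9](C2CC2)[CH2:3][N:7]1C` is a five-membered ring holding two nitrogens and one oxygen; C4 now bears O2 and N7 and is a stereocentre, and the formal charges on N9 and O2 are gone. One level throughout, B3LYP-D3(BJ)/def2-SVP, geometries and harmonic frequencies included; 298.15 K, ideal gases at 1 atm each; in this class two molecules meet at the saddle point; each barrier is taken from the separated molecules. From electronic to Gibbs free energy a barrier adds three changes: zero-point energy, thermal enthalpy, and entropy times minus the temperature. This step's barrier: 15.5 kcal/mol in electronic energy, 30.3 kcal/mol in free energy; the correction is +14.8 kcal/mol. Taken alone the entropy term amounts to +13.6 kcal/mol; joining two freely moving molecules into one unit at the saddle point trades translation and rotation for vibration. Counted over 64 of the class's steps, the correction has a median of +15.0 kcal/mol; the middle four fifths reach from +14.4 kcal/mol to +15.8 kcal/mol; the step told here lies inside that range. Adding 15.0 kcal/mol to the electronic barrier of each of these steps gave the one in free energy to within 0.8 kcal/mol in at least four cases in five: the margin to keep. Here: 30.5 kcal/mol by the sum, 30.3 kcal/mol by the calculation: 0.2 kcal/mol apart, inside the margin.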